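`C[C:3](=O)[N:8](C)/[CH:6]=[N:1]/c1cccc([N+](=O)[O-])c1`

In the reactant, N8 bears a methyl group and an acetyl group, N1 bears a phenyl ring with a nitro group meta to that nitrogen, and C6, which carries one hydrogen, links the two nitrogens; the reaction as drawn is `C[C:3](=O)[N:8](C)/[CH:6]=[N:1]/c1cccc([N+](=O)[O-])c1>>C[C:3](=O)[N:1](c1cccc([N+](=O)[O-])c1)/[CH:6]=[N:8]/C`. As drawn, from left to right, this step is a 1,3-shift of an acyl group between the two nitrogens of an amidine. In the reactant, C6 has a double bond to N1 and a single bond to N8. N8 has three neighbours, C3, C6 and the methyl carbon, all joined by single bonds; N1 has two, C6 and the ring carbon of the nitrophenyl group. C3 is the carbonyl carbon of the acetyl group: it holds a double bond to oxygen, a single bond to a methyl carbon and, in the reactant, a single bond to N8. Two bonds change at C3: C3-N8 breaks and C3-N1, a new bond, forms. In the same step, N8-C6 rises to a double bond and C6-N1 drops to a single bond. The product is again an amidine: N1 has three neighbours, C3, C6 and the ring carbon, all joined by single bonds, and N8 has two, C6 and its methyl carbon. Nothing was optimised in a solvent model: the gas-phase geometries are kept, and the energy in such a model is computed on them as they are; the zero of every barrier is the reactant at its lowest located minimum; every barrier here is an electronic energy at B3LYP-D3(BJ)/def2-SVP. For this step the calculation gives a barrier of 39.0 kcal/mol in the gas phase and of 38.2 kcal/mol in a conductor-like polarizable continuum model of acetonitrile: the change of medium shifts the barrier by -0.8 kcal/mol. Among the steps counted for the class, 86 in all, the barrier shifts by a median of -2.1 kcal/mol, in eight of ten steps by -3.8 kcal/mol to -0.8 kcal/mol; this step, itself counted, lies at the upper edge of that span. Where a further step of this class comes in, the estimate of the barrier in the conductor-like model of acetonitrile is the value in the gas phase less 2.1 kcal/mol, plus or minus 1.7 kcal/mol (so far does the span reach from its median); the margin speaks of the shift alone and leaves open whether the continuum model is right; the margin of this class is larger than half of its median shift (1.7 kcal/mol against 2.1 kcal/mol): in eight of ten counted steps the barrier shifts the same way, by -3.8 kcal/mol at one end and -0.8 kcal/mol at the other. This step's barrier by the rule is 39.0 kcal/mol less 2.1 kcal/mol, which is 36.9 kcal/mol; in the conductor-like model of acetonitrile the calculation finds 38.2 kcal/mol; the two lie 1.3 kcal/mol apart, inside the margin; the barrier in the gas phase, left as it is, lies 0.8 kcal/mol from the value computed in the conductor-like model of acetonitrile: nearer than the rule's estimate.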